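`C[Si](C)(C)OC[C:9]#[CH:6].C[S:8][OH:7]`

Three bonds have to be made or broken today, so let us name them: C9-H7 has to form, C6-S8 has to form, and O7-H7 has to break. Here is the reaction as drawn, and I want you to read it atom by atom: `C[Si](C)(C)OC[C:9]#[CH:6].C[S:8][OH:7]>>C[Si](C)(C)OC/[CH:9]=[CH:6]/[S@@:8](C)=[O:7]`. As drawn, from left to right, this step is a syn addition of a sulfenic acid to an alkyne over five centres, giving the vinyl sulfoxide.

What do you have on the left? One partner, `[CH:6]#[C:9]CO[Si](C)(C)C`, ends in a carbon-carbon triple bond: C6 is the terminal carbon and carries its own hydrogen, while C9 carries the methylene group, which leads through an oxygen atom to a trimethylsilyl group. In the other partner, `C[S:8][OH:7]`, S8 carries a methyl group and O7, and O7 carries H7. And on the right? The former H7 is bonded to C9, S8 is bonded to C6, and O7 is joined to S8 by a double bond. C9-C6 is a triple bond on the left and a double bond on the right. So H7 has to move from O7 to C9, and five atoms take part: H7, O7, S8, C6 and C9. Now count what is left alone: the methyl group on S8 and the whole silyl end of the chain are drawn alike on both sides.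

You need two conventions from here on. Unless something else is named, an energy here is an electronic energy at B3LYP-D3(BJ)/def2-SVP in the gas phase, and a barrier is counted from the complex of the two partners. Bond orders are Wiberg bond orders in the IAO basis and charges are IAO charges.

Now follow the atoms along the path. Keep your eye on C9-H7, C6-S8 and O7-H7. Once 4% of the stretch of the path in which the bonds change lies behind, the electronic energy at B3LYP-D3(BJ)/def2-SVP in the gas phase has come to 13.9 kcal/mol above the complex of the two partners; C9-H7 measures 1.93 Å (bond order 0.07), C6-S8 measures 2.69 Å (0.11), O7-H7 measures 0.99 Å (0.79).

How high is the pass you have to cross? The calculation gives a 22.3 kcal/mol barrier at B3LYP-D3(BJ)/def2-SVP in the gas phase, in electronic energy, above the complex of the two partners. Beside it stands a 22.9 kcal/mol barrier at ωB97M-V/def2-TZVP//B3LYP-D3(BJ)/def2-SVP in the gas phase, in electronic energy, above the complex of the two partners.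

And where does the transition state lie? The transition state comes at 41% of the stretch of the path in which the bonds change, and judged by how far the bond changes have come, the transition state is early.

What do the three bonds look like at that point? Once 41% of the stretch of the path in which the bonds change lies behind, the electronic energy at B3LYP-D3(BJ)/def2-SVP in the gas phase has come to 22.3 kcal/mol above the complex of the two partners; C9-H7 measures 1.46 Å (bond order 0.34), C6-S8 measures 2.32 Å (0.42), O7-H7 measures 1.16 Å (0.53). Compare two of them, C6-S8 and O7-H7: at the transition state, O7-H7 is less advanced than C6-S8. The path has a single stage.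

Go on along the path and look again at C9-H7, C6-S8 and O7-H7. Once 98% of the stretch of the path in which the bonds change lies behind, the electronic energy at B3LYP-D3(BJ)/def2-SVP in the gas phase has come to 3.7 kcal/mol below the complex of the two partners; C9-H7 measures 1.10 Å (bond order 0.85), C6-S8 measures 1.87 Å (0.83), O7-H7 measures 1.90 Å (0.06). At 98% of that stretch the path is not yet at its end: the energy there lies 8.8 kcal/mol above the minimum at the product end of the path. For the whole step you get a -12.5 kcal/mol reaction energy at B3LYP-D3(BJ)/def2-SVP in the gas phase, in electronic energy, between the minima at the two ends of the path. The def2-SVP basis is too small for the bonds of oxidised sulfur. On the same geometries the more reliable ωB97M-V/def2-TZVP gives this step a reaction energy of -22.0 kcal/mol.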